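Which groups sit on the reacting atoms of `O=[S@:6]1[CH2:5][C:1](F)=[CH:4][CH2:2][O:8]1>>O=[S:6]=[O:8].F[C:1](=[CH2:5])[CH:4]=[CH2:2]`? S6 carries a doubly bonded oxygen, is drawn as a stereocentre, and is joined to the ring oxygen O8 and to C5. C5 is a methylene group next to C1, which bears the fluorine and a double bond to C4. C2 is a methylene group between C4 and O8.

The step drawn here, read from left to right, is a retro-hetero-Diels-Alder loss of sulfur dioxide from a sultine to a diene.

What is each molecule? The reactant is the six-membered ring closed by these atoms. The product side holds two separate molecules: sulfur dioxide, with S6 and O8 in it, and the open-chain diene, a four-carbon chain running C5, C1, C4, C2, with fluorine on C1.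

Which bonds change? C5-S6 breaks and C2-O8 breaks. No new bond joins atoms that were unbonded in the ring. C5-C1 rises to a double bond, as do C4-C2 and O8-S6, and C1-C4 drops to a single bond.

The energies are electronic, in the gas phase; a reaction energy is the difference between the separate, relaxed molecules of the two sides; one set of geometries, optimised at B3LYP-D3(BJ)/def2-SVP, serves both levels. This step's reaction energy reads 12.8 kcal/mol at B3LYP-D3(BJ)/def2-SVP and 7.6 kcal/mol at ωB97M-V/def2-TZVP: a shift of -5.2 kcal/mol. Among the 326 steps counted for this class, the median shift is -5.8 kcal/mol and eight of ten fall between -6.9 kcal/mol and -4.1 kcal/mol; among those counted, this step lies inside that span. Given a further step of the class, the class's rule gives its reaction energy at ωB97M-V/def2-TZVP as the one at B3LYP-D3(BJ)/def2-SVP less 5.8 kcal/mol, with a margin of 1.7 kcal/mol, as far as that span reaches from the median; such a margin covers the move from one level to the other and says nothing of the error left at the second. This step by the rule: 12.8 kcal/mol less 5.8 kcal/mol comes to 7.0 kcal/mol, against 7.6 kcal/mol at ωB97M-V/def2-TZVP; the difference, 0.6 kcal/mol, is inside the margin.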